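In `CCS[CH:9]=[CH2:3]` the ethylsulfanyl group sits directly on C9, through its sulfur atom, and C9 also carries one hydrogen; C3, at the other end of the carbon-carbon double bond, carries two hydrogens and no other group. In `[CH:8]#[N+:7][CH2-:6]` hydrogen is the sole substituent: C8 carries one hydrogen, C6 carries two, and N7 stands between these two carbons, joined to C8 by a triple bond and to C6 by a single bond. N7 bears a positive formal charge and C6 a negative formal charge, and the molecule as a whole is neutral. The reaction as drawn is `[CH:8]#[N+:7][CH2-:6].CCS[CH:9]=[CH2:3]>>CCS[C@@H:9]1[CH2:6][N:7]=[CH:8][CH2:3]1`. The step drawn here, read from left to right, is a 1,3-dipolar cycloaddition of a nitrile ylide to an alkene.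

The three atoms C8, N7 and C6 make up the one reacting unit, and C3 and C9 make up the other. Two bonds form, each joining an end of the three-atom unit to an alkene carbon. C8-C3 forms between the hydrogen-bearing carbon of the triple bond and the alkene carbon that carries two hydrogens. C6-C9 forms between the carbon with the negative formal charge and the alkene carbon that bears sulfur. C3-C9 drops to a single bond. The carbon-sulfur bond and the ethyl group are drawn the same on both sides of the arrow.

The product `CCS[C@@H:9]1[CH2:6][N:7]=[CH:8][CH2:3]1` has a new five-membered ring with one nitrogen atom and four carbon atoms. Its formal charges are gone, a double bond joins N7 and C8, and C9, now a stereocentre, bears the ethylsulfanyl group and one hydrogen.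

In this class two molecules meet at the saddle point; level, geometries and harmonic frequencies: B3LYP-D3(BJ)/def2-SVP, gas phase; both barriers count from the separated molecules. Zero-point energy is what a molecule's vibrations keep at absolute zero; a barrier takes in its change from starting point to saddle point. This reaction's barrier: 3.8 kcal/mol in electronic energy, 5.4 kcal/mol with zero-point energy; the correction is +1.6 kcal/mol. 104 reactions of the class are counted: their median correction is +1.4 kcal/mol, and four of five run from +1.0 kcal/mol to +1.6 kcal/mol. Among these reactions a correction of +1.4 kcal/mol brought the electronic barrier to the one with zero-point energy, within a margin of 0.4 kcal/mol, in at least four cases in five. This reaction's own sum, 5.2 kcal/mol, misses the computed 5.4 kcal/mol by 0.2 kcal/mol: inside the margin.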